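Look at the drawn reaction with me: `O=S(=O)(CC[OH:4])c1nonc1-c1ccccc1.Cn1cc[n+:9]([C:8](C)=O)c1.C[C:7](=O)[O-:5]>>C[C:8](=O)[O:4]CCS(=O)(=O)c1nonc1-c1ccccc1.C[C:7](=O)[OH:5].Cn1cc[n:9]c1`. Read the left side. The substrate carries O4 and H4 as a hydroxyl group at the tip of a two-carbon chain. That chain hangs on a sulfonyl group, which is attached to a five-membered ring bearing a phenyl group. The acetyl methylimidazolium has a formal positive charge on N9, the ring nitrogen bonded to the acetyl carbon C8. The acetate has a formal negative charge on O5. What differs on the right side? O4-C8 forms and C8-N9 breaks, so the acetyl group sits on O4 in the product. O4-H4 breaks and H4-O5 forms, so the right side holds acetic acid and neutral methylimidazole.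

The drawing shows an acyl transfer from an acyl imidazolium ion to an alcohol, with a carboxylate taking the proton.

The forecaster was shown the drawings, the bonds that change, the method and the questions, and no number. What can you reason from that alone? The forecaster reasoned that the acetyl methylimidazolium should be a very strong acylating agent. It pictured the reactants as a tight ion pair. It expected some of that attraction to be given up as the charge passes along. It judged that neutralising the charges should make the step strongly downhill. The forecaster expected a cost for reorganising the partners and for bringing O4 to C8.

What about the bond to the ring? The forecaster expected C8-N9 to stretch noticeably, since C8 should pyramidalise and the good leaving group should loosen as O4 arrives. And the proton? The forecaster reasoned that H4 should have moved a good deal toward the strongly basic acetate. The forecaster thought O4-H4 should be close to shared but still nearer O4. It argued that the oxygen should keep some of its proton until it has bonded substantially to C8.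

Turn now to the calculation. Barriers are counted from the minimum at the start of the path, in gas-phase electronic energy; at the reactant end the molecules lie together as a single complex. The origin of both energies and geometries is a neural network potential named OrbMol v2. The potential approximates ωB97M-V/def2-TZVPD. Electronic energies were corrected by a small network trained on related steps at the potential's target DFT level.

What does the whole step yield? The drawn step has a -9.3 kcal/mol reaction energy, from the first minimum to the last, where the products remain together as one complex. And the height of the saddle point? The calculation shows a barrier that comes to 6.2 kcal/mol, and the blind guess of 12.0 kcal/mol for the barrier was 5.8 kcal/mol too high. The start is one located arrangement of the partners, in one conformer, which need not be the lowest.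

Now the bonds. The Wiberg bond orders come from GFN2-xTB. O4-C8 and H4-O5 are new in the product. The optimised geometries have O4-C8 at 1.98 Å in the transition state and O4-C8 measuring 1.38 Å in the path's last minimum. For the proton's new partner, the structures show H4-O5 measuring 1.09 Å in the transition structure and H4-O5 measuring 0.98 Å at the path's end. In bond orders, the new links stand as O4-C8 with a bond order of 0.31 at the saddle and H4-O5 with a bond order of 0.59. The bonds that break appear as C8-N9 with a bond order of 0.85 and O4-H4 with a bond order of 0.24. The acetate's carbon-oxygen link comes in as C7-O5 with a bond order of 1.27.

Take C8-N9 now. The computed geometries place C8-N9 measuring 1.45 Å at the path's start and C8-N9 measuring 1.50 Å in the transition state. The guess of 1.70 Å for C8-N9 turned out 0.20 Å too long.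

What of the hydroxyl bond O4-H4? The computation gives O4-H4 of length 1.02 Å at the start of the path and O4-H4 measuring 1.36 Å at the transition state. The forecast of 1.20 Å for O4-H4 came out 0.16 Å too short. The electronic energies hold no zero-point energy, while a hydrogen moves in this step. The path ends with the imidazole off the carbon, and a shallow adduct in between cannot be ruled out at the reference level.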